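What bonds change in `Clc1cccc([C:4]2=[CH:5][CH2:6][CH:7]=[CH:11][CH2:8]2)c1>>Clc1cccc(-[c:4]2[cH:5][cH:6][cH:7][cH:11][cH:8]2)c1.[H][H]`, and what barrier does the step have?

The bond to make is H6-H8, and the bonds to break are H6-C6 and C8-H8. As drawn, from left to right, this step is a loss of dihydrogen from a cyclohexa-1,4-diene to an arene.

The reactant is a six-membered carbon ring bearing a chlorophenyl group. Going round the ring, the atoms are C8, C4, C5, C6, C7 and C11, and C11 closes back onto C8. Two ring bonds are drawn double, C5-C4 and C11-C7; the other four are drawn single. C8 and C6 are the two methylene carbons of the ring, and they face each other across it, with C4 and C5 on one side and C11 and C7 on the other. C6 bears H6 and a second hydrogen; C8 bears H8 and a second hydrogen. C5, C7 and C11 bear one hydrogen each. C4 bears no hydrogen: it carries the chlorophenyl group, whose chlorine stands meta to the point of attachment. None of the bonds of that outer ring changes.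

H6 and H8 leave their carbons and join each other, so the two departing hydrogens come from opposite sides of the ring, one from C6 and one from C8. All six ring bonds change. C6-C5 and C6-C7 gain double-bond character at C6, and C4-C8 and C8-C11 gain double-bond character at C8. C5-C4 and C11-C7, the two drawn double bonds, go down in bond order. The product's new feature is a benzene ring, where C8 and C6 each bear a single hydrogen and C4 still carries the chlorophenyl group; H6 and H8 depart as dihydrogen.

Counted from the reactant at its lowest located minimum; in this class one molecule passes through the saddle point; all at B3LYP-D3(BJ)/def2-SVP in the gas phase, the geometries and harmonic frequencies too. The energy that vibrations keep at absolute zero, the zero-point energy, differs between starting point and saddle point: that difference is added. This reaction's barrier: 46.3 kcal/mol in electronic energy, 41.7 kcal/mol with zero-point energy; the correction is -4.6 kcal/mol. Over 74 counted reactions of the class: a median of -4.6 kcal/mol, -5.0 kcal/mol to -4.4 kcal/mol for four in five. What to try on a further reaction of the class: take off 4.6 kcal/mol, allow a margin of 0.4 kcal/mol; at least four cases in five stayed inside that. 46.3 kcal/mol less 4.6 kcal/mol leaves 41.7 kcal/mol; computed: 41.7 kcal/mol; the gap, 0.0 kcal/mol, lies inside the margin.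

How often such an estimate holds was counted on some computed cases of the class; for further cases it may hold less often.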